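Groups on the reacting atoms, read off the drawing of this step: `FC(F)(F)[C:4]#[N+:1][N-:3]c1ccccc1.C[CH:7]=[O:6]>>C[C@@H:7]1[N:3](c2ccccc2)[N:1]=[C:4](C(F)(F)F)[O:6]1`. As drawn, from left to right, this step is a 1,3-dipolar cycloaddition of a nitrile imine to a carbonyl group.

On the left, C4 carries a trifluoromethyl group and is drawn triple-bonded to N1, which bears the formal plus charge. N1 is joined by a single bond to N3, which bears the formal minus charge and carries a phenyl group. The other molecule is acetaldehyde: C7 carries a methyl group and a hydrogen and is double-bonded to the carbonyl oxygen O6.

On the right stands one neutral molecule with a five-membered ring, and neither formal charge remains in the drawing. Two bonds are new: C4-O6 forms between the carbon bearing the trifluoromethyl group and the carbonyl oxygen, and N3-C7 forms between the nitrogen bearing the phenyl group and the former carbonyl carbon. No bond between labelled atoms is gone. O6-C7 drops to a single bond. C4-N1 drops from the triple bond on the left to a double bond, the one double bond of the five-membered ring. N3 ends up with three single bonds, to its phenyl group, N1 and C7. C7 has four different neighbours, namely methyl, hydrogen, O6 and N3, and the product is drawn with one configuration there.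

Electronic energies in the gas phase are used throughout; each reaction energy is taken between the separate, relaxed molecules of the two sides; the geometries come from B3LYP-D3(BJ)/def2-SVP and stay the same at both levels. From B3LYP/def2-SVP to B3LYP-D3(BJ)/def2-SVP this step's reaction energy goes from -46.3 kcal/mol to -52.4 kcal/mol: the reaction energy shifts by -6.1 kcal/mol. In this class, with 67 steps counted, the median shift is -6.0 kcal/mol, with eight of ten between -8.0 kcal/mol and -4.3 kcal/mol; this step is among those counted and lies inside that span. For a further step in this class, the reaction energy at B3LYP-D3(BJ)/def2-SVP is estimated as the one at B3LYP/def2-SVP less 6.0 kcal/mol, allowing 2.0 kcal/mol, that span's farthest reach from its median; the margin tells how well the one level can stand in for the other in this class, not how accurate either is. Applied to this step, the rule turns -46.3 kcal/mol into -52.3 kcal/mol (less 6.0 kcal/mol), against -52.4 kcal/mol at B3LYP-D3(BJ)/def2-SVP; 0.1 kcal/mol apart, inside the margin.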